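Start with what is drawn. The reactant `CC1C[NH:5][C:9]1(C)[CH:7]=[C:2]=[O:6]` is a four-membered ring that holds the amine nitrogen N5, which carries one hydrogen. Next to N5 in the ring stands C9, a carbon with no hydrogen: it bears a methyl group, and it bears the side chain that begins at C7. C7 carries one hydrogen and is double-bonded to C2, and C2 is double-bonded to the oxygen O6. The ring carbon on the other side of C9 has a methyl group of its own. The product `CC1C[NH:5][C:2](=[O:6])[CH:7]=[C:9]1C` is a six-membered ring in which N5 sits on the carbonyl carbon C2.

To get from one drawing to the other, N5-C2 forms and N5-C9 breaks. C2-C7 drops to a single bond, and C9-C7 rises to a double bond. The four reacting atoms N5, C2, C7 and C9 make up a ring of four at the transition state.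

From the structures alone, the forecaster reasoned that the amine nitrogen would attack the central carbon of the side chain with ease. It thought that cutting the nitrogen away from C9 would be the harder part. The forecaster argued that the nitrogen is already close to C2, so the new bond should build up ahead of the cleavage. It expected that lag to give a path in two stages. The forecaster pictured a transition state of intermediate geometry, since a strong pull toward the product should be set against the cost of stretching the old bond.

Now along the path. Two conventions come in at this point: bond orders are Wiberg bond orders in the IAO basis, and what follows is electronic energy at B3LYP-D3(BJ)/def2-SVP in the gas phase wherever nothing else is named, with each barrier counted from the minimum at the reactant end of the path.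

What is there to see at the start of the stretch, where N5 still belongs to the small ring? The calculation gives that at 2% of the stretch of the path in which the bonds change the electronic energy at B3LYP-D3(BJ)/def2-SVP in the gas phase is 6.4 kcal/mol above the minimum at the reactant end of the path, with N5-C2 at 2.29 Å (bond order 0.11), N5-C9 at 1.50 Å (0.95).

Where on this stretch is the top? By the calculation, the transition state lies at 63% of the stretch of the path in which the bonds change. On its position: the blind forecast that the transition state would be central holds: judged by how far the bond changes have come, the transition state is central.

How high is the top? The calculation gives a 28.0 kcal/mol barrier in electronic energy above the minimum at the reactant end of the path at B3LYP-D3(BJ)/def2-SVP in the gas phase. Single points on the same geometries give a 30.5 kcal/mol barrier in electronic energy above the minimum at the reactant end of the path at ωB97M-V/def2-TZVP//B3LYP-D3(BJ)/def2-SVP in the gas phase. On the height: the blind forecast of 27.0 kcal/mol for the barrier in electronic energy above the minimum at the reactant end of the path at B3LYP-D3(BJ)/def2-SVP in the gas phase came out 1.0 kcal/mol too low, which counts as a hit.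

Next, the two bonds to nitrogen, each taken by itself. For the new bond the calculation finds that N5-C2 reaches half of its change at 42% of the stretch of the path in which the bonds change. For the old one it finds that N5-C9 reaches half of its change at 64% of that stretch. On the sequence: the blind forecast that N5-C2 would change before N5-C9 along the path has the numbers leaning in its favour: they put N5-C2 ahead, though not by enough on every measure for a firm call. On the shape of the path: the forecast that the path would run in two stages does not hold: along the path the bonds change in one stage.

What remains is the far end of the stretch, where the thing to look at is the distance between N5 and its former neighbour in the ring. The calculation gives that at 100% of the stretch of the path in which the bonds change the electronic energy at B3LYP-D3(BJ)/def2-SVP in the gas phase is -10.1 kcal/mol above the minimum at the reactant end of the path, with N5-C2 at 1.42 Å (bond order 1.04), N5-C9 at 2.47 Å (0.01).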